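Look at the board with me and read the step from left to right: `COC(=O)[N:1]=[N+:5]=[N-:6].CS[C:2]#[C:7]C>>COC(=O)[n:1]1[n:5][n:6][c:2](SC)[c:7]1C`. The forecaster reasoned that the methoxycarbonyl group on N1 would pull electron density out of the azide. It concluded that this would make the terminal N6 the more electrophilic end and lower the azide's acceptor orbital.

What are we looking at? The step drawn here, read from left to right, is a 1,3-dipolar cycloaddition of an azide to an alkyne. Partner A is `COC(=O)[N:1]=[N+:5]=[N-:6]`, which bears N1, N5 and N6, and partner B is `C[C:7]#[C:2]SC`, which bears C2 and C7.

Now follow the same reasoning into the alkyne. The forecaster reasoned that the methylthio group on C2 would donate its lone pair into the triple bond, and that this would raise the alkyne's donor orbital. Nucleophilic character should then sit mainly at C7, the carbon remote from the sulfur, and C2 should carry partial positive character. Which pairing would look natural to you on those terms? To the forecaster, C7 should join N6. The structures as drawn join C7 to N1 and C2 to N6, and you can read that straight off the product ring. The forecaster judged this pairing mismatched. It reasoned that the mismatch would cost part of the activation that the two groups could otherwise provide. The barrier should therefore lie somewhat above that of a well-matched case, and the forecaster inferred a figure for it on that account.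

What about the geometry? N6 was expected to be the most reactive atom of the azide, and the forecaster reasoned that its new bond should be the more advanced one. N1 was expected to be the less reactive nitrogen, and N1-C7 should be the longer of the two new bonds. The forecaster reasoned that a strongly exergonic step should keep the transition state from being late. It also reasoned that the forming bonds would be under way, and it judged the transition state central.

Now you can turn to the calculation. The level is ωB97M-V/def2-TZVP//B3LYP-D3(BJ)/def2-SVP in the gas phase, the energies are given in free energy (low modes after Grimme, 1 M) and a barrier is counted from the complex of the two partners, unless something else is named. What does the path look like? The path has a single stage, and the saddle point on it has a single imaginary frequency of 333i cm-1.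

Does the surrounding medium move the climb? At B3LYP-D3(BJ)/def2-SVP, in electronic energy, the SMD (solvation model based on density) continuum model of acetonitrile in place of the gas phase moves the barrier, counted from the complex of the two partners, by 0.7 kcal/mol: the two values count as about the same. For the other solvent, at B3LYP-D3(BJ)/def2-SVP, in electronic energy, the SMD (solvation model based on density) continuum model of toluene in place of the gas phase moves the barrier, counted from the complex of the two partners, by 1.0 kcal/mol: the two values count as about the same.

How high is the climb in free energy? One set of structures, the saddle point and the minima on both sides as optimised at B3LYP-D3(BJ)/def2-SVP, gives a barrier in free energy (low modes after Grimme, 1 M) above the complex of the two partners in the gas phase of 23.0 kcal/mol at B3LYP-D3(BJ)/def2-SVP, 22.7 kcal/mol at PBE0-D3(BJ)/def2-SVP, 26.3 kcal/mol at ωB97X-D/6-311+G(d,p), 26.1 kcal/mol at ωB97X-D/def2-SVP and 26.5 kcal/mol at ωB97M-V/def2-TZVP. The blind forecast of 25.0 kcal/mol for the barrier in free energy (low modes after Grimme, 1 M) above the complex of the two partners at ωB97M-V/def2-TZVP//B3LYP-D3(BJ)/def2-SVP in the gas phase came out 1.5 kcal/mol too low, which counts as a hit. From end to end, the step carries a -54.9 kcal/mol reaction energy in free energy (low modes after Grimme, 1 M) between the minima at the two ends of the path at ωB97M-V/def2-TZVP//B3LYP-D3(BJ)/def2-SVP in the gas phase.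

Where does the new bond at C7 stand? The optimised saddle point has an N1-C7 distance of 2.23 Å at the transition state. The forecast of 2.30 Å for N1-C7 came out 0.07 Å too long, which counts as a hit. And the new bond at C2? In the same structure you find an N6-C2 distance of 2.18 Å. The forecast of 2.15 Å for N6-C2 came out 0.03 Å too short, which counts as a hit. The finished ring has an N1-C7 distance of 1.38 Å at the product end of the path and an N6-C2 distance of 1.38 Å.

How far has the reaction come at the saddle point? Bond orders are Wiberg bond orders in the IAO basis and charges are IAO charges, at B3LYP-D3(BJ)/def2-SVP. On the flow of charge, partner A has taken up 0.08 e of charge at the transition state, and partner B has given up 0.08 e of charge at the transition state. The new bonds appear with N1-C7 with a bond order of 0.24 at the transition state and N6-C2 with a bond order of 0.30. Inside the partners, the saddle point has N5-N6 with a bond order of 2.18 and C7-C2 with a bond order of 2.39. Measured against the whole path, N1-C7 stands at 20% of its change in bond order, and N6-C2 stands at 23% of its change in bond order. Across the pair, you also have a synchronicity of 0.93 at the transition state. On average the two forming bonds stand at 22% of their change in bond order at the transition state. The blind forecast that the transition state would be central does not hold: the saddle point is early.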